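`C[C:9]#[N+:1][CH2-:8].C[C:6](C(=O)C(F)(F)F)=[CH2:5]>>C[C:9]1=[N:1][CH2:8][CH2:5][C@:6]1(C)C(=O)C(F)(F)F`

`C[C:9]#[N+:1][CH2-:8].COC(=O)C[C:6](C)=[CH2:5]>>COC(=O)C[C@@:6]1(C)[C:9](C)=[N:1][CH2:8][CH2:5]1`

One class holds both reactions shown: taken from left to right as drawn, either one is a 1,3-dipolar cycloaddition of a nitrile ylide to an alkene.

I start with what both reactions share: the trifluoroacetyl member and the (methoxycarbonyl)methyl member take the same nitrile ylide on the left-hand side, with a methyl group on C9, a positive charge drawn on N1 and a negative charge on the methylene carbon C8. Its partner in each reaction is an alkene whose methylene end, C5, is double-bonded to C6, and C6 carries a methyl group and one further group. The right-hand side of each reaction is a single molecule, a five-membered ring holding one nitrogen. Two bonds form in both members: C9-C6 and C8-C5. The C6-C5 double bond drops to a single bond. The carbon-nitrogen triple bond of the ylide is drawn as a double bond in the ring, and the formal charges on N1 and C8 are gone.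

One group is changed, and it stands on C6, an atom whose bonds change, on both sides of each reaction. In the trifluoroacetyl member the carbonyl carbon of that group is bonded directly to C6. In the (methoxycarbonyl)methyl member a methylene carbon is bonded to C6, and the ester group stands on that methylene. On the right-hand side C6 is the ring carbon that holds the group, bonded to C9 and C5.

A reaction energy is, for both members, the difference between the separate, relaxed molecules of the two sides, left-hand side subtracted from right-hand side; lower means further towards the negative; at 1.0 kcal/mol or less apart, two reaction energies are too close to call; in the solvent model no structure is relaxed again: reactants and products stand as optimised in the gas phase; the level B3LYP-D3(BJ)/def2-SVP and electronic energy are common to the four reaction energies.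

The trifluoroacetyl member's reaction energy in the gas phase amounts to -68.4 kcal/mol, the (methoxycarbonyl)methyl member's to -71.1 kcal/mol; the difference comes to 2.7 kcal/mol, and the lower value belongs to the (methoxycarbonyl)methyl member.

In a conductor-like polarizable continuum model of acetonitrile the trifluoroacetyl member shows a reaction energy of -68.0 kcal/mol, the (methoxycarbonyl)methyl member one of -71.3 kcal/mol: the (methoxycarbonyl)methyl member is lower in reaction energy by 3.3 kcal/mol.

Run the (methoxycarbonyl)methyl member's reaction forwards and the trifluoroacetyl member's backwards, on paper: the energy of that exchange is the (methoxycarbonyl)methyl member's reaction energy less the trifluoroacetyl member's.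

Between the gas phase and the conductor-like model of acetonitrile the shifts in reaction energy are +0.4 kcal/mol for the trifluoroacetyl member, -0.2 kcal/mol for the (methoxycarbonyl)methyl member; that takes the difference from -2.7 kcal/mol to -3.3 kcal/mol: a change of 0.6 kcal/mol.

From 315 reactions of this class 328 pairs were formed and counted: a pair's difference changes by a median of 0.4 kcal/mol, against 0.5 kcal/mol for a reaction energy alone, both as sizes; in eight pairs out of ten the change is 0.7 kcal/mol or less; ranking is possible in the gas phase for 225 pairs: in the conductor-like model of acetonitrile the ranking comes out the same in 216, opposite in none, too close to call in 9; the pairs counted for the class include this pair.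

Given a further pair from this class, the difference in the gas phase is kept as the estimate in the conductor-like model of acetonitrile, with 0.7 kcal/mol either way covering eight cases out of ten; in 216 of the 225 ranked pairs the lower member stays the same; a difference changes by 0.4 kcal/mol in the median, a reaction energy on its own shifts by 0.5 kcal/mol: more, though not twice as much; what is measured is the change of medium, not the error of the continuum model.

The rule, applied to this pair, misses by 0.6 kcal/mol, within the 0.7 kcal/mol allowed; the ranking is the same both times: the (methoxycarbonyl)methyl member lies lower in the gas phase and in the conductor-like model of acetonitrile.

How often such an estimate holds was counted on some computed cases of the class; for further cases it may hold less often.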